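`C/[CH:2]=[CH:1]/[CH2:3][O:4]/[CH:5]=[CH:9]/c1ccc(Br)cc1`

A methyl group sits on C2 and a para-bromophenyl ring sits on C9 in the step drawn as `C/[CH:2]=[CH:1]/[CH2:3][O:4]/[CH:5]=[CH:9]/c1ccc(Br)cc1>>C[C@@H:2]([CH:1]=[CH2:3])[C@@H:9](c1ccc(Br)cc1)[CH:5]=[O:4]`. C3 is a methylene carbon bonded to O4, and O4 also carries C5, which is joined to C9 by a double bond. C1 is joined to C2 by a double bond and to C3 by a single bond. Reading from left to right, C9-C2 forms and joins the two carbons that bear those groups, while O4-C3 breaks. C5-O4 rises to a double bond, which gives the aldehyde group, and C3-C1 rises to a double bond, which gives the terminal alkene. C9-C5 drops to a single bond, and C1-C2 drops to a single bond as well.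

The step drawn here, read from left to right, is a Claisen-type [3,3]-sigmatropic rearrangement of an allyl vinyl or allyl aryl ether, sulfide or amine.

The forecaster expected the para-bromophenyl ring on C9 to help the reactant and the transition state about equally, and it reasoned that this would leave a barrier close to that of a plain allyl vinyl ether. The forecaster argued that an aryl group on C9 and an alkyl group on C2 should let C9-C2 form before O4-C3 breaks. The forecaster judged that a downhill step with two comparable bonds in the ring would have a central transition state. The path should run in one continuous stage, with no intermediate along it.

Now the path itself, read from the reactant end. Unless something else is named, an energy here is an electronic energy at B3LYP-D3(BJ)/def2-SVP in the gas phase and a barrier is counted from the minimum at the reactant end of the path. By bond order is meant the Wiberg bond order in the IAO basis, by charge the IAO charge. Keep an eye on C9 and C2, and on O4 and C3: once 27% of the stretch of the path in which the bonds change lies behind, the electronic energy at B3LYP-D3(BJ)/def2-SVP in the gas phase has come to 21.9 kcal/mol above the minimum at the reactant end of the path; C9-C2 measures 2.56 Å (bond order 0.14), O4-C3 measures 1.85 Å (0.54).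

Where along this stretch does the transition state lie? The transition state comes at 40% of the stretch of the path in which the bonds change. The blind forecast that the transition state would be central holds: judged by how far the bond changes have come at the transition state, 45% on average (under 40% early, over 60% late), the transition state is central; the per cent of the stretch says where it lies on the way, which is another measure.

How high does the transition state stand? The climb comes out as a barrier of 29.6 kcal/mol above the minimum at the reactant end of the path, in electronic energy at ωB97M-V/def2-TZVP//B3LYP-D3(BJ)/def2-SVP in the gas phase. Next to it stands a barrier of 23.7 kcal/mol above the minimum at the reactant end of the path, in electronic energy at B3LYP-D3(BJ)/def2-SVP in the gas phase. The blind forecast of 27.0 kcal/mol for the barrier in electronic energy above the minimum at the reactant end of the path at B3LYP-D3(BJ)/def2-SVP in the gas phase came out 3.3 kcal/mol too high.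

Do C9-C2 and O4-C3 change together or one after the other? The blind forecast that C9-C2 would change before O4-C3 along the path does not hold: along the path O4-C3 changes before C9-C2. O4-C3 reaches half of its change at 31% of the stretch of the path in which the bonds change, and C9-C2 reaches half of its change at 60% of that stretch.

As for the course of the whole path, the blind forecast that the path would run in one stage holds: the path runs in one stage.

Now check C9-C2 and O4-C3 once more: once 96% of the stretch of the path in which the bonds change lies behind, the electronic energy at B3LYP-D3(BJ)/def2-SVP in the gas phase has come to 1.5 kcal/mol above the minimum at the reactant end of the path; C9-C2 measures 1.70 Å (bond order 0.86), O4-C3 measures 2.54 Å (0.03).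

At 96% of that stretch the path is not yet at its end: the energy there lies 11.6 kcal/mol above the minimum at the product end of the path. The calculation finds a -10.1 kcal/mol reaction energy between the minima at the two ends of the path, in electronic energy at B3LYP-D3(BJ)/def2-SVP in the gas phase.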